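Student: How does the isopropyl group get from oxygen to nitrogen in this molecule, and how high is the climb?

Let us start with what the drawing shows. The reactant is `C[N:1]([O:6][CH:2](C)C)[C:3](=O)O`. N1 carries three things: a methyl group, the oxygen O6, and the carboxylic acid carbon C3. O6 is bonded on its other side to C2, a carbon that bears one hydrogen and two methyl groups. In the product, `C[N+:1]([O-:6])([C:3](=O)O)[CH:2](C)C`, C2 sits on N1, the nitrogen has four substituents and a formal positive charge, and O6 keeps only its bond to N1 and has a formal negative charge. Between the two drawings C2-O6 breaks and C2-N1 forms. N1 and O6 are neighbours, so C2 moves from one atom to the atom next door.

Before any number, here is how a forecaster who saw only the structures reasoned. The forecaster thought that a product with separated charges should stand well above the neutral reactant, and that the transition state should therefore be late. The forecaster pictured C2 bridging between O6 and N1 and expected a single passage in one stage. It reasoned that the two methyl groups would let C2 tolerate positive charge as its bond to oxygen loosens. The forecaster judged N1 a weak nucleophile, since its lone pair was thought to be shared with the carbonyl group at C3. From this it expected the C2-O6 bond to change before the C2-N1 bond. The barrier was expected to reflect the bond being cut and the cost of making the charged product.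

Now we walk along the computed path. Two conventions come with it: what follows is electronic energy at B3LYP-D3(BJ)/def2-SVP in the gas phase wherever nothing else is named, with each barrier counted from the minimum at the reactant end of the path, and bond orders are Wiberg bond orders in the IAO basis.

Look at the three atoms N1, O6 and C2 near the start of the stretch. 4% into the stretch of the path in which the bonds change, the electronic energy at B3LYP-D3(BJ)/def2-SVP in the gas phase stands at 29.5 kcal/mol above the minimum at the reactant end of the path; C2-N1 is 2.19 Å long (bond order 0.01), C2-O6 is 1.66 Å long (0.82).

Next, keep your eye on the same two distances around the middle of the stretch. 49% into that stretch the energy stands at 68.1 kcal/mol; C2-N1 is 2.07 Å long (bond order 0.10), C2-O6 is 1.93 Å long (0.60).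

Where is the top? In the calculation, the transition state lies at 75% of the stretch of the path in which the bonds change. On the position of that summit, the blind forecast that the transition state would be late holds: judged by how far the bond changes have come, the transition state is late.

How high is it? At the top the path shows a barrier of 78.3 kcal/mol in electronic energy above the minimum at the reactant end of the path at B3LYP-D3(BJ)/def2-SVP in the gas phase. A second evaluation on the same geometries yields a barrier of 77.7 kcal/mol in electronic energy above the minimum at the reactant end of the path at ωB97M-V/def2-TZVP//B3LYP-D3(BJ)/def2-SVP in the gas phase. The blind forecast of 48.0 kcal/mol for the barrier in electronic energy above the minimum at the reactant end of the path at B3LYP-D3(BJ)/def2-SVP in the gas phase was 30.3 kcal/mol too low.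

What about the number of stages? As to the shape of the path, the blind forecast that the path would run in one stage holds: along the path the bonds change in one stage.

That leaves the sequence of the two bonds. Here C2-O6 reaches half of its change at 58% of the stretch of the path in which the bonds change, and C2-N1 reaches half of its change at 76% of that stretch. Turning to the sequence itself: the blind forecast that C2-O6 would change before C2-N1 along the path has the numbers leaning in its favour: they put C2-O6 ahead, though not by enough on every measure for a firm call.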